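A: Take the groups as drawn: `O=C(C[C@@H]([C:2](=O)[O-:4])Sc1cc2c(cccc2)cc1)Nc1ccccc1.C[CH2:3][Br:5]>>c1(ccccc1)NC(C[C@H](Sc1ccc2ccccc2c1)[C:2](=O)[O:4][CH2:3]C)=O.[Br-:5]`. The substrate carries O4 on the carboxylate at C2. The carbon next to C2 bears a sulfur with a naphthyl ring, plus a methylene linked to an amide with a phenyl ring on nitrogen. C3 is the methylene carbon of the bromoethane, and it bears Br5 and a methyl group.

B: Which bonds change?

A: O4-C3 forms and C3-Br5 breaks. Bromide leaves, and the product has an ethyl group on O4. The step is a halide displacement at carbon by a carboxylate.

B: What would one expect from the structures alone?

A: The forecaster reasoned that a bare carboxylate would be a strong nucleophile and bromide a good leaving group. It expected a clearly exothermic step with a somewhat early transition state. The forecaster thought that charge spread over two oxygens would temper that strength. The methyl group on C3 should add some hindrance. It reasoned that the amide nitrogen-hydrogen group could fold back to stabilise the carboxylate charge in the reactants, and that part of this stabilisation would be lost as charge moved toward bromide. These features should raise the barrier. For the geometry, it expected C3-Br5 to be stretched from its normal length and O4-C3 to remain long compared with the product.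

B: What does the transition state look like?

A: The optimised structure shows O4-C3 measuring 2.03 Å and C3-Br5 at 2.49 Å at the saddle. For scale, the calculation shows C3-Br5 of length 1.98 Å at the reactant end of the path and O4-C3 at 1.46 Å at the product end.

B: How do those lengths compare with the forecast?

A: The blind forecast of 2.03 Å for O4-C3 in the transition structure is exactly the calculated value. For the breaking bond, the guess of 2.37 Å for C3-Br5 is 0.12 Å shorter than the calculated value.

B: How is C3 placed between O4 and Br5?

A: The computed structure has an angle O4-C3-Br5 of 168° at the saddle.

B: How far have the bonds changed?

A: GFN2-xTB supplied charges and Wiberg bond orders. The transition state has a bond order of 0.30 for O4-C3 in the transition state, a bond order of 0.53 for C3-Br5 and a bond order of 1.43 for C2-O4.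

B: Which partner gives up electrons?

A: The substrate has given up charge at the transition state, and the bromoethane has taken up charge at the transition state.

B: How high is the barrier?

A: OrbMol v2 (a neural network potential) gave both geometries and energies. For the energy, the zero is the complex of the two partners, in gas-phase free energy (298 K, 1 atm, low modes treated after Grimme), if nothing else is said. The calculation returns a barrier of 20.7 kcal/mol. The blind guess of 21.0 kcal/mol for the barrier lies 0.3 kcal/mol over the calculated value. The path was traced from one starting conformer. The potential mimics ωB97M-V/def2-TZVPD.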